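What does it take to open this four-membered ring? The step as drawn is `C[C@H:3]1[C:6](=O)[CH:2]=[C:9]1c1ccccn1>>C/[CH:3]=[C:9](\c1ccccn1)[CH:2]=[C:6]=O`. As drawn, from left to right, this step is an electrocyclic ring opening of a cyclobutenone to a vinylketene.

Start with the drawing. The ring holds C3, C6, C2 and C9. C3 is a stereocentre and carries a methyl group and a hydrogen. C6 is the carbonyl carbon, C2 carries a hydrogen, and C9 carries the pyridine ring, attached through the carbon next to the nitrogen. The ring double bond joins C2 and C9.

Now compare the two sides. C6-C3 breaks, and that is the one drawn bond lost; no new bond joins atoms that were apart. The remaining changes run along the carbon chain: C2-C9 drops to a single bond, C9-C3 rises to a double bond, and C6-C2 rises to a double bond. The ring is gone on the right-hand side, leaving an open chain with the methyl group at one end and the ketene carbon C6 with its oxygen at the other.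

That leaves a handful of practical questions. How far does C6-C3 stretch at the top of the climb? How far has the bond shift along the chain come by then? Does charge build up on either end of the parting bond? And how high is the climb, and where does the step end?

The charges are IAO charges and the bond orders are of Wiberg's kind, in the IAO basis, at B3LYP-D3(BJ)/def2-SVP. The optimised structures have C6-C3 measuring 1.57 Å at the reactant end of the path and C6-C3 measuring 2.09 Å at the transition state. At the saddle point, the bond on its way out has C6-C3 with a bond order of 0.43, and C6-C3 has made 56% of its change in bond order. Along the chain, the saddle point has C6-C2 with a bond order of 1.35, C9-C3 with a bond order of 1.29 and C2-C9 with a bond order of 1.35. This is a central transition state, and the path has a single stage.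

Next, the two ends of the parting bond. The carbonyl carbon has a charge of 0.37 e on C6 at the reactant end of the path, next to a charge of 0.38 e on C6 at the transition state. The methyl-bearing carbon has a charge of -0.14 e on C3 at the reactant end of the path, next to a charge of -0.18 e on C3 at the transition state.

Now for the cost. The level here is ωB97M-V/def2-TZVP//B3LYP-D3(BJ)/def2-SVP in the gas phase and the kind of energy electronic energy, save where another is named; a barrier is measured from the minimum at the reactant end of the path. The climb comes out as a barrier of 28.8 kcal/mol at ωB97M-V/def2-TZVP//B3LYP-D3(BJ)/def2-SVP in the gas phase, in electronic energy, above the minimum at the reactant end of the path. The step closes with a reaction energy of 3.3 kcal/mol at ωB97M-V/def2-TZVP//B3LYP-D3(BJ)/def2-SVP in the gas phase, in electronic energy, between the minima at the two ends of the path.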